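Two bonds have to break in `COC(OC)c1ccc(-[c:4]2[n:5][s:9][c:6](=O)[o:3]2)cc1>>COC(OC)c1ccc([C:4]#[N+:5][S-:9])cc1.O=[C:6]=[O:3]`, C4-O3 and S9-C6, and none has to be made between atoms that start unconnected; what is made is bond order, in C4-N5 and C6-O3. The step drawn here, read from left to right, is a loss of carbon dioxide from a 1,3,4-oxathiazol-2-one to a nitrile sulfide. The reactant is built on a benzene ring with two substituents in para positions. One is a dimethoxymethyl group, a single carbon bearing one hydrogen and two methoxy groups; it carries no atom label and stands outside all the bonds that change. The other substituent is the heterocycle, attached through C4. That ring has five members, read in turn as C4, N5, S9, C6 and O3, and O3 closes it back onto C4. C4 holds the aryl group and two ring neighbours, N5 and O3. N5 lies between C4 and S9 and carries no substituent. S9 is bonded to N5 and C6 and likewise carries no substituent. C6 lies between S9 and O3 and bears an exocyclic carbonyl oxygen, which has no label of its own in the reaction. Cleaving C4-O3 and S9-C6 divides the ring into two fragments: C6, O3 and the carbonyl oxygen on one side, and C4, N5 and S9 on the other. C6-O3 rises to a double bond, and with the carbonyl oxygen C6 makes the molecule `O=C=O`. The other fragment stays on the benzene ring as the open chain `COC(OC)c1ccc([C:4]#[N+:5][S-:9])cc1`: C4-N5 is a triple bond as drawn, N5 bears a formal positive charge and S9, now terminal, a formal negative charge. Both barriers are electronic energies in the gas phase, counted from the reactant at its lowest located minimum, on geometries from B3LYP-D3(BJ)/def2-SVP. From B3LYP-D3(BJ)/def2-SVP to B3LYP-D3(BJ)/def2-TZVP this step's barrier goes from 33.7 kcal/mol to 33.0 kcal/mol: by -0.7 kcal/mol. In its class, 170 steps computed alike, the same change comes to -0.6 kcal/mol in the median and to between -1.0 kcal/mol and -0.3 kcal/mol in eight of ten: this step lies inside that span. Add the class's median to a barrier at B3LYP-D3(BJ)/def2-SVP: in eight of ten or more of these steps the sum lay within 0.4 kcal/mol of the barrier at B3LYP-D3(BJ)/def2-TZVP; on a next step of the class allow for as much. On this step itself 33.7 kcal/mol with the median added gives 33.1 kcal/mol, 0.1 kcal/mol from the 33.0 kcal/mol at B3LYP-D3(BJ)/def2-TZVP: within that allowance; with nothing added the two barriers lie 0.7 kcal/mol apart; this step is one of the 170 steps counted. B3LYP-D3(BJ)/def2-TZVP puts this step's barrier too low: on the same geometries ωB97M-V/def2-TZVP gives 41.3 kcal/mol.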